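A: The forecaster saw the structures, the bonds that change, the level and the medium. It saw no number of the calculation.

B: Then show me the step.

A: Here it is: `[c:7]1([O-:5])oncc1-c1ccc(cc1)OC.c1c(F)ccc(c1)[CH2:9][Br:3]>>c1c(F)ccc([CH2:9][O:5][c:7]2oncc2-c2ccc(OC)cc2)c1.[Br-:3]`

B: What can be read off the drawing?

A: The substrate is a five-membered ring holding adjacent nitrogen and oxygen. O5 sits on C7 and carries the negative charge, and a methoxyphenyl group stands on the ring carbon next to C7. In the fluorobenzyl bromide, C9 carries the bromine, and fluorine stands para to that methylene group. O5-C9 forms and C9-Br3 breaks. As drawn, the step is a substitution of halide by an aryloxide.

B: How did the forecaster reason toward a barrier?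

A: The forecaster reasoned that the charge on O5 would be spread over the ring and partly over the methoxyphenyl group. It expected a weak nucleophile that should raise the barrier.

B: What pulled the other way?

A: The forecaster argued that the benzylic carbon should be open to attack. It thought bromide would be a very good leaving group. It expected the para fluorine to have only a small effect. From these factors the forecaster inferred one figure for the barrier.

B: And the geometry?

A: The forecaster reasoned that a weak nucleophile should leave C9-Br3 stretched and O5-C9 long at the saddle point. The forecaster guessed one length for each bond.

B: Now the calculation. How high does the barrier lie?

A: Both energies and geometries stem from a neural network potential, OrbMol v2. For the numbers below, barriers start from the two partners' complex, as gas-phase electronic energy, unless said otherwise. The computed step has a barrier of 17.2 kcal/mol, and the blind forecast of 13.0 kcal/mol for the barrier proved 4.2 kcal/mol too low. A single starting conformer underlies the barrier.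

B: What does the transition state look like?

A: For the bonds, GFN2-xTB provided both the charges and the Wiberg bond orders. The computed structure has an O5-C9 bond order of 0.32 at the transition state, a C9-Br3 bond order of 0.41 and a C7-O5 bond order of 1.34. On the two partners, the substrate has given up charge at the saddle point, and the fluorobenzyl bromide has taken up charge at the transition state.

B: Which lengths go with that, for the oxygen and carbon?

A: The computed geometries give an O5-C9 distance of 1.46 Å at the path's end and O5-C9 measuring 1.99 Å at the transition state. The guess of 2.00 Å for O5-C9 was 0.01 Å too long.

B: And the bond to bromine?

A: There the computed geometries give C9-Br3 measuring 1.98 Å at the reactant end and C9-Br3 measuring 2.59 Å at the saddle point. The forecast of 2.36 Å for C9-Br3 came out 0.23 Å too short. The potential approximates ωB97M-V with def2-TZVPD.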